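Notes to self on the forecast-versus-calculation check for this cycloaddition. What the forecaster could see: the two drawn structures, the list of bonds that change, and what was being asked. What it could not see: any length, bond order or energy from the calculation.

Start with the structures. The whole step is `CCC(=O)[N-:7][N+:2](C)=[CH2:3].Br[C:1]#[CH:5]>>CCC(=O)[N:7]1[N:2](C)[CH2:3][C:1](Br)=[CH:5]1`. To fix the names, partner A is `[CH2:3]=[N+:2](C)[N-:7]C(=O)CC`, which bears N2, C3 and N7, and partner B is `[CH:5]#[C:1]Br`, which bears C1 and C5. In partner A the three labelled atoms sit in a row, with N2 in the middle carrying the formal positive charge and a methyl group. C3 is a methylene end, and N7 has the formal negative charge and is tied to the propanoyl carbonyl. Partner B is a triple bond with bromine on C1 and a hydrogen on C5. C3-C1 forms and N7-C5 forms, so a ring closes. The product `CCC(=O)N1C=C(Br)CN1C` is a five-membered ring as drawn, with the bromine on one carbon of the ring double bond.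

Now the forecaster's line of thought, kept short. The forecaster reasoned that the acyl group on N7 would spread the negative charge into the carbonyl. It mistakenly thought this should make N7 the weaker nucleophilic end (in an azomethine imine like partner A, the terminal nitrogen remains the more nucleophilic end), and so it took C3 for the more reactive end. From there it expected the contact at C3-C1 to be the tighter one at the saddle point, and it expected N7-C5 to be noticeably longer there. On the barrier, the forecaster argued that cycloadditions of this kind with alkynes should cost a moderate amount. It thought the terminal, bromine-bearing alkyne would help. It also reasoned that a complex of the two partners would lie below the separated molecules, and that this should make the barrier counted from that complex larger. For the look of the transition state, the forecaster pictured bond formation as roughly midway, and its guess was central.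

On to the calculation, geometry to begin with. For the carbon-carbon contact the optimised saddle point has C3-C1 at 2.33 Å at the transition state. The forecast of 2.15 Å for C3-C1 is 0.18 Å shorter than the calculated value. For reference, that contact ends as C3-C1 at 1.51 Å at the product end of the path. The nitrogen-carbon contact comes out as N7-C5 at 2.33 Å at the transition state. About that second distance: the forecast of 2.45 Å for N7-C5 is 0.12 Å longer than the calculated value and counts as a hit. It finishes as N7-C5 at 1.40 Å at the product end of the path.

Next question for my notes: how high is the climb? A convention is needed before any energy, namely that the level is PBE0-D3(BJ)/def2-TZVP//B3LYP-D3(BJ)/def2-SVP in the gas phase and the energies are given in electronic energy, unless something else is named; a barrier is counted from the complex of the two partners. There are two starting points to keep apart. Counted from the free partners, the calculation finds a barrier of 7.0 kcal/mol in electronic energy above the separated molecules at B3LYP-D3(BJ)/def2-SVP in the gas phase. That number can be taken apart into pieces: the 10.5 kcal/mol of electronic energy to distort partner A, the 8.8 kcal/mol of electronic energy to distort partner B and the electronic interaction energy of -12.3 kcal/mol between them add up to the barrier of 7.0 kcal/mol in electronic energy above the separated molecules at B3LYP-D3(BJ)/def2-SVP in the gas phase. Counted from the complex, the step has a barrier of 10.9 kcal/mol in electronic energy above the complex of the two partners at PBE0-D3(BJ)/def2-TZVP//B3LYP-D3(BJ)/def2-SVP in the gas phase. The blind forecast of 17.0 kcal/mol for the barrier in electronic energy above the complex of the two partners at PBE0-D3(BJ)/def2-TZVP//B3LYP-D3(BJ)/def2-SVP in the gas phase lies 6.1 kcal/mol over the calculated value. The other end of the energy profile is a -69.0 kcal/mol reaction energy in electronic energy between the minima at the two ends of the path at PBE0-D3(BJ)/def2-TZVP//B3LYP-D3(BJ)/def2-SVP in the gas phase.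

Last question: how far along are the bonds at the saddle point? One more convention: bond orders are Wiberg bond orders in the IAO basis and charges are IAO charges, at B3LYP-D3(BJ)/def2-SVP. For the two new contacts, the bond order of C3-C1 at the transition state, 0.25, and that of N7-C5, 0.23, are about the same. The two bonds that are already there show a C3-N2 bond order of 1.48 at the transition state and a C1-C5 bond order of 2.56. Expressed as progress, C3-C1 stands at 25% of its change in bond order, and N7-C5 stands at 19% of its change in bond order. As a single figure for both, the two forming bonds have made 22% of their change in bond order on average. Also worth writing down is a synchronicity of 0.86 at the transition state, and that the path has a single stage. As for where the saddle point sits along the path, the blind forecast that the transition state would be central does not hold: the transition state is early. For steps of this kind the more reliable ωB97M-V/def2-TZVP puts the reaction energy about 4 kcal/mol higher than PBE0-D3(BJ)/def2-TZVP does, which would make it about -65 kcal/mol for this step. ωB97M-V/def2-TZVP also gives this step a barrier of 13.3 kcal/mol above the complex of the two partners.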